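`C[C:1]1(C)[S:6][CH:8]=[CH:3][CH:7]=[C:4]1c1cc(F)cc(F)c1>>C[C:1](C)=[C:4](c1cc(F)cc(F)c1)/[CH:7]=[CH:3]\[CH:8]=[S:6]`

`CCC(=O)[C:4]1=[CH:7][CH:3]=[CH:8][S:6][C:1]1(C)C>>CCC(=O)[C:4](/[CH:7]=[CH:3]\[CH:8]=[S:6])=[C:1](C)C`

The two reactions shown share their class: either one, taken from left to right as drawn, is a six-electron ring opening of a 2H-thiopyran, in which the bond from sulfur to the saturated ring carbon breaks, to an open-chain thiocarbonyl compound with a cis middle double bond.

The 3,5-difluorophenyl member and the propanoyl member share one ring skeleton on the left-hand side and one chain skeleton on the right-hand side. On the left, the six ring atoms run C1, S6, C8, C3, C7, C4 and back to C1. C1 is the saturated ring carbon and carries two methyl groups, S6 is the ring sulfur, and the ring double bonds are C3-C8 and C4-C7. On the right stands an open chain in the order C1, C4, C7, C3, C8, S6, with the two methyl groups on its C1 end and a sulfur atom double-bonded at the other end.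

The S6-C1 bond breaks, so the ring is open. C1-C4, C7-C3 and S6-C8 each rise to a double bond. C4-C7 and C3-C8 each drop to a single bond.

The group on C4 is what changes from one member to the other. In the 3,5-difluorophenyl member, an aryl ring with two fluorine atoms is bonded to C4 through a ring carbon. In the propanoyl member, a ketone group with an ethyl end is bonded to C4 through its carbonyl carbon. On both sides of each reaction, that group sits on C4, an atom whose bonds change, and next to C1 and C7. The fluorine atoms and the ethyl end stand a few bonds off C4.

Lower means further towards the negative; at 1.0 kcal/mol or less apart, two reaction energies are too close to call; structures are not part of the comparison: reactants and products are the gas-phase ones in both media; the four reaction energies are electronic energies, computed at B3LYP-D3(BJ)/def2-SVP; both reaction energies are defined alike: the difference between the reactant and the product, each at its lowest located minimum, with the left-hand side subtracted.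

In the gas phase, 15.9 kcal/mol is computed as the reaction energy of the 3,5-difluorophenyl member, 18.3 kcal/mol as that of the propanoyl member; the difference comes to 2.4 kcal/mol, and the lower value belongs to the 3,5-difluorophenyl member.

Taken in a conductor-like polarizable continuum model of acetonitrile, the reaction energy is 14.6 kcal/mol in the 3,5-difluorophenyl member's case and 16.8 kcal/mol in the propanoyl member's: the 3,5-difluorophenyl member is lower in reaction energy by 2.2 kcal/mol.

On paper, the propanoyl member's reaction forwards and the 3,5-difluorophenyl member's backwards add up to an exchange, whose energy is the propanoyl member's reaction energy less the 3,5-difluorophenyl member's.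

On going from the gas phase to the conductor-like model of acetonitrile the reaction energy of the 3,5-difluorophenyl member shifts by -1.3 kcal/mol, the one of the propanoyl member by -1.5 kcal/mol; that takes the difference from +2.4 kcal/mol to +2.2 kcal/mol: a change of 0.2 kcal/mol.

For this class the count runs over 222 pairs, which draw on 205 reactions: a reaction energy shifts by 1.5 kcal/mol in the median, a difference by 0.6 kcal/mol (sizes only); eight in ten differences change by 1.3 kcal/mol at most; a lower member can be named in the gas phase in 181 pairs: in the conductor-like model of acetonitrile the same member is lower in 173, the other in none, and the call is too close in 8; this pair was itself counted.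

If the pair is a new one of this class, the difference in the gas phase serves as the estimate in the conductor-like model of acetonitrile, to within 1.3 kcal/mol eight times out of ten; the lower member stays the lower in 173 of 181 pairs that can be ranked; one reaction energy alone shifts by 1.5 kcal/mol in the median, at least double the 0.6 kcal/mol of a difference; the 1.3 kcal/mol reflects how the differences scatter, not how accurate the continuum model is.

Carried over unchanged, this pair's difference would be off by 0.2 kcal/mol, within the 1.3 kcal/mol allowed; the ranking is the same both times: the 3,5-difluorophenyl member lies lower in the gas phase and in the conductor-like model of acetonitrile.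

How often such an estimate holds was counted on some computed cases of the class; for further cases it may hold less often.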